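The bonds to be made and broken can be named from the labels in `C=CC[N+:6](=[CH2:4])[O-:9].C[C:8]#[CH:1]>>C=CC[N:6]1[CH2:4][CH:1]=[C:8](C)[O:9]1`. The step drawn here, read from left to right, is a 1,3-dipolar cycloaddition of a nitrone to an alkyne. Two bonds form, C4-C1 and O9-C8, and no bond breaks as drawn.

The nitrone `C=CC[N+:6](=[CH2:4])[O-:9]` carries its reacting atoms in a chain of three: C4, N6 and O9. C4 is a methylene carbon joined to N6 by a double bond. N6 bears a formal positive charge and an allyl group. O9 is an oxygen with a single bond to N6 and no other partner, and it bears a formal negative charge. The carbon-carbon double bond of the allyl group is drawn unchanged on both sides of the reaction, and it appears in no bond change of this step.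

The alkyne `[CH:1]#[C:8]C` brings two reacting atoms, C1 and C8, joined by a triple bond. C1 carries a hydrogen and C8 carries a methyl group, and each of these substituents stays on its carbon.

The ends of the chain meet the alkyne carbons in the orientation drawn: the methylene carbon C4 joins C1, the carbon with the hydrogen, and O9 joins C8, the carbon with the methyl group. C4-N6 drops to a single bond. C1-C8 drops to a double bond. N6-O9 is drawn as a single bond on both sides.

The product `C=CC[N:6]1[CH2:4][CH:1]=[C:8](C)[O:9]1` holds a new ring of five atoms, N6, C4, C1, C8 and O9, with the double bond between C1 and C8 inside it. N6 now bears three single bonds, to the allyl group, C4 and O9, and neither N6 nor O9 carries a formal charge.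

Both barriers count from the separated molecules, at B3LYP-D3(BJ)/def2-SVP, with geometries and harmonic frequencies of that level, as ideal gases at 298.15 K and 1 atm each; in this class two molecules meet at the saddle point. From electronic to Gibbs free energy a barrier adds three changes: zero-point energy, thermal enthalpy, and entropy times minus the temperature. This reaction's barrier: 7.7 kcal/mol in electronic energy, 20.2 kcal/mol in free energy; the correction is +12.5 kcal/mol. By itself the entropy term is +11.8 kcal/mol: two molecules that moved freely are one unit at the saddle point, and that motion is now vibration. Over 201 counted reactions of the class: a median of +13.1 kcal/mol, +12.0 kcal/mol to +14.2 kcal/mol for four in five; here it lies inside that range. A margin of 1.1 kcal/mol around the electronic barrier plus 13.1 kcal/mol took in at least four in five of these reactions: keep it for a further reaction. Here: 7.7 kcal/mol plus 13.1 kcal/mol makes 20.8 kcal/mol, against 20.2 kcal/mol computed: 0.6 kcal/mol apart, inside the margin.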